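How high is the barrier to turning the amide group of this substituted ring compound? The drawing is `c1c[c:6]([NH:8][C:3](=[O:5])[c:7]2c(=[O:1])n(c(=O)[nH][c:4]2NCc2ccccc2)O)c2ccccc2c1`. Here C3 is bonded to ring carbon C7, to O5 and to N8, and N8 carries H8 and the naphthyl carbon C6, which makes C3-N8 the moving part. The motion is a turn about the carbon-nitrogen bond in an N-aryl amide. The ring carries the carbonyl oxygen O1 on a flank of C7 and, on the other flank, the benzylamino group on C4. A neural network potential named OrbMol v2 yielded energies and geometries.

The forecaster saw the structures, the kind of step and a remark on the starting form, and no number. It took the start for a flat, doubly locked form, with H8 reaching O1 to close a hydrogen-bonded ring while O5 accepted a hydrogen bond from the benzylamino group. It reasoned that turning about C3-N8 broke the nitrogen lone pair's donation into the carbonyl and also gave up the bond from H8 to O1. It judged the intrinsic cost reduced, since the aryl group competed for that lone pair and the push-pull ring fed electron density into C3, while the lost hydrogen bond added to the total. At the end it pictured H8 beside O5 and the naphthyl group pushed toward O1, forced out of plane though perhaps partly stacked on the ring. It reckoned that the bond from the benzylamino group to O5 survived, and that the end paid for the lost hydrogen bond and the displaced naphthyl group. At the saddle point it foresaw the axis stretching as its partial double-bond character went.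

The calculation follows the turn atom by atom. C6 and H8 trade places: C6 is on the side of O5 at the start, H8 at the end. At the start the torsion angle O5-C3-N8-H8 is about 180°, at the saddle point 102°, at the end about 5°. The dihedral angle O5-C3-N8-C6 goes from about 0° at the start to -122° at the transition state and to about -150° at the end. At the transition state both groups on N8 lean away from O5, one on each face of the carbonyl plane. C3-N8 runs from 1.35 Å at the start to 1.43 Å at the saddle and to 1.36 Å at the end. The sum of the three bond angles at N8 goes from 360° at the start to about 345° in the transition state and to 356° at the end. H8···O1 measures 2.6 Å in the transition structure, against 1.8 Å at the start and 3.8 Å at the end. The group joined through N8-C6 turns as well. The twist about C3-C7 (zero when flat) goes from about 0° at the start to about 15° at the saddle and to about 25° at the end. C3-C7 is 1.48 Å at the start, 1.46 Å at the saddle and 1.47 Å at the end.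

The energies come next. Barriers count from the first minimum, as gas-phase electronic energy, except where stated. The turn takes a climb of 19.3 kcal/mol in electronic energy to the saddle point. The path began from one starting conformer. The same path gives a barrier of 18.8 kcal/mol in free energy (298 K, one atmosphere, Grimme's treatment of low modes) and a return barrier of 10.4 kcal/mol in electronic energy. Counted from the start, the final form is 8.9 kcal/mol higher in electronic energy. In free energy at 298 K, the end minus the start is 8.5 kcal/mol. OrbMol v2 mimics ωB97M-V/def2-TZVPD.

The forecast now meets these numbers. For the barrier in electronic energy the guess was 20.0 kcal/mol, 0.7 kcal/mol too high. The guess of 9.0 kcal/mol for the end minus the start in electronic energy proved 0.1 kcal/mol too high. On the axis at the transition state the forecaster gave 1.44 Å, which is 0.01 Å too long. Just one of the two paths over the top was computed.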